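Before anything else, look at what sits on the reacting atoms in `[CH:7]#[N+:2][CH2-:5].COC(OC)[C:9]1=[CH:8]CCC1>>COC(OC)[C@:9]12CCC[C@H:8]1[CH:7]=[N:2][CH2:5]2`. The alkene partner is a cyclopentene with one substituent. C9 is the ring carbon that bears it, a carbon holding two methoxy groups and one hydrogen, so C9 itself has no hydrogen. C8, the other carbon of the double bond, has one hydrogen. The two methoxy groups stand one carbon away from C9, and none of the reacting atoms holds an oxygen directly. The other partner is a chain of three heavy atoms. C7 has one hydrogen and a triple bond to N2, N2 carries the positive charge, and C5 is a methylene end with the negative charge.

As drawn, from left to right, this step is a 1,3-dipolar cycloaddition of a nitrile ylide to an alkene.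

Reading the two sides against each other, two bonds form: C7-C8 and C5-C9. C8-C9 drops to a single bond. So C7 joins the carbon with the hydrogen, and C5 joins the carbon with the substituent. The product as drawn has two five-membered rings that share one bond, a carbon-nitrogen double bond stands in the new ring, and the formal charges are gone. What the drawing leaves open is the height of the climb, where the transition state lies, and whether the two new bonds change together.

For what comes next, unless something else is named, barriers are counted from the complex of the two partners and given in electronic energy, in the gas phase, at B3LYP-D3(BJ)/def2-SVP, and by bond order is meant the Wiberg bond order in the IAO basis.

The pairs to watch are C7 with C8 and C5 with C9. 1% into the stretch of the path in which the bonds change, the electronic energy at B3LYP-D3(BJ)/def2-SVP in the gas phase stands at 8.7 kcal/mol above the complex of the two partners; C7-C8 is 2.77 Å long (bond order 0.06), C5-C9 is 2.82 Å long (0.04).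

Where along this stretch does the transition state lie? The transition state lies at 32% of the stretch of the path in which the bonds change.

How high does it stand? The calculation gives a barrier of 13.4 kcal/mol in electronic energy above the complex of the two partners at B3LYP-D3(BJ)/def2-SVP in the gas phase. Beside that stands a barrier of 15.2 kcal/mol in electronic energy above the complex of the two partners at ωB97M-V/def2-TZVP//B3LYP-D3(BJ)/def2-SVP in the gas phase.

Has one of the new bonds got ahead at that point, C7-C8 or C5-C9? At the transition state, C7-C8 and C5-C9 are about equally far along.

And how far have the bond changes come there? Judged by how far the bond changes have come at the transition state, 24% on average (under 40% early, over 60% late), the transition state is early; the per cent of the stretch says where it lies on the way, which is another measure.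

Over the whole stretch, do C7-C8 and C5-C9 change together or one after the other? Along the path C7-C8 and C5-C9 change together. On the same scale, C7-C8 is half changed at 51% of the stretch of the path in which the bonds change, and C5-C9 is half changed at 51% of that stretch. The path has a single stage.

Back to the pairs C7 with C8 and C5 with C9. 98% into the stretch of the path in which the bonds change, the electronic energy at B3LYP-D3(BJ)/def2-SVP in the gas phase stands at 48.6 kcal/mol below the complex of the two partners; C7-C8 is 1.65 Å long (bond order 0.95), C5-C9 is 1.75 Å long (0.91). The point at 98% of that stretch is not the path's end: its energy stands 16.1 kcal/mol above the minimum at the product end of the path. For the step as a whole, the calculation finds a -64.7 kcal/mol reaction energy in electronic energy between the minima at the two ends of the path at B3LYP-D3(BJ)/def2-SVP in the gas phase. With the geometries unchanged, a better level, ωB97M-V/def2-TZVP, gives this step a reaction energy of -72.4 kcal/mol.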